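`Cc1ccc([C:2](=[O:1])[CH:7]=[C:3]=[O:4])cc1.C[C:8](C(F)(F)F)=[O:5]`

Start with what sits at the reacting atoms. C2 is a carbonyl carbon carrying a benzene ring with a methyl group para to it, and its neighbour C7 bears one hydrogen. C3 carries two double bonds, one to C7 and one to O4, and no other group. C8 is the carbonyl carbon of the ketone and carries a methyl group and a trifluoromethyl group. Drawn out, the step is `Cc1ccc([C:2](=[O:1])[CH:7]=[C:3]=[O:4])cc1.C[C:8](C(F)(F)F)=[O:5]>>Cc1ccc([C:2]2=[CH:7][C:3](=[O:4])[O:5][C@:8](C)(C(F)(F)F)[O:1]2)cc1`. The step drawn here, read from left to right, is a [4+2] cycloaddition of an alpha-oxoketene with a carbonyl compound to a 1,3-dioxin-4-one.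

The oxoketene `Cc1ccc([C:2](=[O:1])[CH:7]=[C:3]=[O:4])cc1` holds a chain of four atoms, O1, C2, C7 and C3, with the carbonyl oxygen O1 at one end and the ketene carbon C3 at the other. The ketone `C[C:8](=[O:5])C(F)(F)F` brings a unit of two atoms, its carbonyl carbon C8 and carbonyl oxygen O5. The ends of the chain meet the ends of that unit, each oxygen going to a carbon of the other molecule: O1-C8 forms and C3-O5 forms. These are the two new bonds, and none breaks. O1-C2 drops to a single bond, as do C7-C3 and C8-O5, while C2-C7 rises to a double bond.

What is new in `Cc1ccc([C:2]2=[CH:7][C:3](=[O:4])[O:5][C@:8](C)(C(F)(F)F)[O:1]2)cc1` is a six-membered ring with two oxygens in it. C2 now bears the benzene ring, O1 and its double bond to C7. C3 is a carbonyl carbon with O4 on it and O5 in the ring. C8 now bears four different groups, O1, O5, the methyl group and the trifluoromethyl group, and is drawn with one configuration.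

Electronic energies in the gas phase, barriers from the complex of the two partners; both levels on geometries from B3LYP-D3(BJ)/def2-SVP. Counted from the separated molecules this step's barrier at B3LYP-D3(BJ)/def2-SVP is negative, -2.8 kcal/mol: the two first bind to a complex 11.0 kcal/mol below them, and the saddle point still lies below where they started; so the barriers here count from that complex. The depth of the complex is no sharp number here: in a double-zeta basis close partners borrow each other's basis functions, and that lowers both the complex and the transition state by a few kcal/mol against the separated molecules. This step's barrier is 8.2 kcal/mol at B3LYP-D3(BJ)/def2-SVP and 9.6 kcal/mol at B3LYP-D3(BJ)/def2-TZVP: it moves by +1.4 kcal/mol. The class's own record, 248 steps computed alike: a median move of +1.7 kcal/mol, eight of ten from +0.8 kcal/mol to +2.4 kcal/mol: this step lies inside that span. Add the class's median to a barrier at B3LYP-D3(BJ)/def2-SVP: in eight of ten or more of these steps the sum lay within 0.9 kcal/mol of the barrier at B3LYP-D3(BJ)/def2-TZVP; on a next step of the class allow for as much. For this step the sum is 9.9 kcal/mol and the barrier at B3LYP-D3(BJ)/def2-TZVP 9.6 kcal/mol: 0.3 kcal/mol apart, within the allowance; with nothing added the two barriers lie 1.4 kcal/mol apart; this step is one of the 248 steps counted.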